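How close can a forecast made from the drawing alone come to the transition state of this reaction?

Let us begin with what the forecaster could see, and what not. It could see the structures and the bonds that change, and it could see no number of the calculation. So take your time and look at the same drawing. The step as drawn is `Fc1cccc([N:4]=[N+:9]=[N-:3])c1.CO[CH:6]=[CH2:7]>>CO[C@@H:6]1[N:4](c2cccc(F)c2)[N:9]=[N:3][CH2:7]1`. The step drawn here, read from left to right, is a 1,3-dipolar cycloaddition of an azide to an alkene. Partner A is `[N-:3]=[N+:9]=[N:4]c1cccc(F)c1`, which bears N3, N4 and N9, and partner B is `[CH2:7]=[CH:6]OC`, which bears C6 and C7.

Now read the drawing atom by atom. N4 carries the aryl ring, and C6 carries the methoxy group. N3 is the free end of the azide chain, and C7 is the methylene end of the double bond. Two new bonds form, N4-C6 and N3-C7. The product holds a five-membered ring.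

From here, follow the forecaster. The forecaster reasoned that the methoxy group should donate into the double bond and make C7 the nucleophilic end. The forecaster judged that N3 would be the electrophilic end of the azide and N4 the more amine-like end. It expected donation from the alkene into the azide to be concentrated on the N3-C7 contact. That bond should be well advanced at the transition state. The forecaster mistakenly thought that N4-C6 would join two relatively electron-rich centres, though C6 is the electron-poorer end of the double bond, and on that premise expected this contact to be only developing and considerably longer. For the barrier, the forecaster thought that the loss of pi bonding and the bending of the azide would cost energy. Favourable charge transfer should repay part of that cost. The forecaster inferred a value for the barrier from that balance. The transition state should lie on the early side, with both forming bonds still long against their final single-bond lengths.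

Now we turn to the calculation, one contact at a time. Start at the nitrogen that carries the aryl ring. The optimised transition state has an N4-C6 distance of 2.27 Å at the transition state. The forecast of 2.48 Å for N4-C6 turned out 0.21 Å too long. What about the other contact? Here the same structure has an N3-C7 distance of 2.05 Å. The forecast of 2.15 Å for N3-C7 turned out 0.10 Å too long, which counts as a hit. For comparison, the product end of the path has an N4-C6 distance of 1.46 Å at the product end of the path and an N3-C7 distance of 1.48 Å.

How far have the bonds come on their way to the ring? For that question, charges are IAO charges and bond orders are Wiberg bond orders in the IAO basis, at B3LYP-D3(BJ)/def2-SVP. The path runs in one stage. The saddle point carries N4-C6 with a bond order of 0.24 at the transition state and N3-C7 with a bond order of 0.43. Among the bonds already present in the partners, the computed structure has N4-N9 with a bond order of 1.38, C6-C7 with a bond order of 1.46 and N3-N9 with a bond order of 2.03. N4-C6 has made 25% of its change in bond order, and N3-C7 has made 43% of its change in bond order. The two forming bonds have made 34% of their change in bond order on average. On the position of the saddle point, the blind forecast that the transition state would be early holds: the saddle point is early.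

Charge is the next thing to ask about. Between the partners, partner B has given up 0.20 e of charge at the transition state, and partner A has taken up 0.20 e of charge at the transition state. Among the frontier orbitals, the gap from the HOMO of partner B to the LUMO of partner A at B3LYP-D3(BJ)/def2-SVP, 5.0 eV, is smaller than the gap from the HOMO of partner A to the LUMO of partner B at B3LYP-D3(BJ)/def2-SVP, 7.5 eV.

That leaves the energy. The setting, unless another is named: electronic energy, ωB97M-V/def2-TZVP//B3LYP-D3(BJ)/def2-SVP, the gas phase, with a barrier measured from the separated molecules. For the step as a whole the calculation gives a reaction energy of -31.9 kcal/mol between the separate, relaxed molecules of the two sides, in electronic energy at ωB97M-V/def2-TZVP//B3LYP-D3(BJ)/def2-SVP in the gas phase. The climb to the transition state comes out as a barrier of 19.4 kcal/mol above the separated molecules, in electronic energy at ωB97M-V/def2-TZVP//B3LYP-D3(BJ)/def2-SVP in the gas phase. The blind forecast of 16.0 kcal/mol for the barrier in electronic energy above the separated molecules at ωB97M-V/def2-TZVP//B3LYP-D3(BJ)/def2-SVP in the gas phase turned out 3.4 kcal/mol too low.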